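Start with what is drawn. The azide `N#Cc1ccc([N:8]=[N+:1]=[N-:2])cc1` has a para cyano group on its ring, and that ring sits on N8. The azide meets one of two alkenes, `[CH2:5]=[CH:4]CC#N` or `[CH2:5]=[CH:4][Se]C`. Each has a bare methylene end, C5, and a substituted carbon, C4. The reactions as drawn are `N#Cc1ccc([N:8]=[N+:1]=[N-:2])cc1.N#CC[CH:4]=[CH2:5]>>N#CC[C@H:4]1[N:2]=[N:1][N:8](c2ccc(C#N)cc2)[CH2:5]1` and `N#Cc1ccc([N:8]=[N+:1]=[N-:2])cc1.C[Se][CH:4]=[CH2:5]>>C[Se][C@H:4]1[N:2]=[N:1][N:8](c2ccc(C#N)cc2)[CH2:5]1`. Two bonds form, N8-C5 and N2-C4, and a ring of five atoms closes. The one change sits on C4, a carbon that takes on a new bond to N2. In the cyanomethyl group a methylene stands between C4 and the cyano group; in the methylseleno group selenium is bonded directly to C4.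

The forecaster reasoned that the para cyano group would make the azide the acceptor. It expected the barrier to hang on how readily the alkene could donate. It thought the cyanomethyl alkene would be a poor donor. It reasoned that the selenium lone pair should raise the donor level of the other alkene. The forecaster judged that this orientation would be mismatched for selenium and would trim the advantage. The forecaster expected the methylseleno member to have the lower barrier, and it guessed a definite gap between the two.

Unless something else is named, barriers are counted from the separated molecules and given in electronic energy, in the gas phase, at ωB97M-V/def2-TZVP//B3LYP-D3(BJ)/def2-SVP. On which member sits below the other, the blind forecast that the methylseleno member would have the lower barrier does not hold: the barrier in electronic energy above the separated molecules at ωB97M-V/def2-TZVP//B3LYP-D3(BJ)/def2-SVP in the gas phase for the cyanomethyl member, 18.0 kcal/mol, is lower than that for the methylseleno member, 20.8 kcal/mol. The blind forecast of 2.0 kcal/mol for the gap by which the methylseleno member would lie below the other, both barriers taken in electronic energy above the separated molecules at ωB97M-V/def2-TZVP//B3LYP-D3(BJ)/def2-SVP in the gas phase, came out 4.8 kcal/mol too large. Side by side, the barrier in electronic energy above the separated molecules at ωB97M-V/def2-TZVP//B3LYP-D3(BJ)/def2-SVP in the gas phase of the methylseleno member lies 2.8 kcal/mol above that of the cyanomethyl member.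

Now the two transition states, and the two new bonds. The cyanomethyl member has 2.13 Å for N8-C5 and 2.13 Å for N2-C4 at the transition state of the cyanomethyl member, and the methylseleno member has 2.13 Å for N8-C5 and 2.16 Å for N2-C4 at the transition state of the methylseleno member. The transition state is early in both members. For the charges, the bond orders are of Wiberg's kind, in the IAO basis and the charges are IAO charges, at B3LYP-D3(BJ)/def2-SVP. The two members are about the same in the N8-C5 distance, the charge on N8, the charge on N2 and the charge on C5, all at the transition state. On the carbon that carries the change, the charge on C4 at the transition state of the methylseleno member, -0.27 e, is more negative than that at the transition state of the cyanomethyl member, -0.13 e. Then the end of the step: the reaction energy in electronic energy between the separate, relaxed molecules of the two sides at ωB97M-V/def2-TZVP//B3LYP-D3(BJ)/def2-SVP in the gas phase for the cyanomethyl member, -31.7 kcal/mol, and that for the methylseleno member, -31.0 kcal/mol, are about the same. Finally, the barrier in electronic energy above the separated molecules at B3LYP-D3(BJ)/def2-SVP in the gas phase for the methylseleno member, 14.5 kcal/mol, is higher than that for the cyanomethyl member, 11.9 kcal/mol.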